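`CC(C)/[N:8]=[C:1](\C)[N-:5][N+:2]#[C:4]c1cccc(F)c1`

Which groups sit at the reacting atoms? In the step as drawn, an isopropyl group stands on N8 and a fluorophenyl ring, with its fluorine meta to the point of attachment, stands on C4: `CC(C)/[N:8]=[C:1](\C)[N-:5][N+:2]#[C:4]c1cccc(F)c1>>CC(C)[n:8]1[c:1](C)[n:5][n:2][c:4]1-c1cccc(F)c1`. The step drawn here, read from left to right, is a ring closure of an N-imidoyl nitrile imine to a 4H-1,2,4-triazole.

What links these two atoms in the reactant `C/[C:1](=[N:8]\C(C)C)[N-:5][N+:2]#[C:4]c1cccc(F)c1`? An open chain of five atoms runs from C4 through N2, N5 and C1 to N8. C4 is triple-bonded to N2, which carries the formal positive charge. N5 carries the formal negative charge and is singly bonded to both N2 and C1. C1 bears a methyl group and is double-bonded to N8. The chain ends, C4 and N8, have no bond to each other.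

Which bonds change as drawn? One bond forms, C4-N8, and it closes the chain. C4-N2 drops to a double bond, N5-C1 rises to a double bond, and C1-N8 drops to a single bond.

What is new in the product `C[c:1]1[n:5][n:2][c:4](-c2cccc(F)c2)[n:8]1C(C)C`? It is a neutral five-membered ring of three nitrogens and two carbons, and both formal charges are gone. N8 now bears the isopropyl group and is singly bonded to both C1 and C4, while C4 bears the fluorophenyl ring and is double-bonded to N2.

Geometries from B3LYP-D3(BJ)/def2-SVP; on them electronic energies in the gas phase, barriers from the reactant at its lowest located minimum. This step's barrier is 4.1 kcal/mol at B3LYP-D3(BJ)/def2-SVP and 3.6 kcal/mol at ωB97M-V/def2-TZVP: it moves by -0.5 kcal/mol. Among the 65 steps of its class computed alike the median move is -1.1 kcal/mol; between -1.8 kcal/mol and -0.8 kcal/mol lie eight of ten: this step lies over the upper end of that span. Take the barrier at B3LYP-D3(BJ)/def2-SVP of a next step computed alike and add the median of its class; the barrier at ωB97M-V/def2-TZVP should lie within 0.7 kcal/mol of that: no fewer than eight of ten counted steps lay within the allowance. Taken as it is, this step's barrier at B3LYP-D3(BJ)/def2-SVP misses the one at ωB97M-V/def2-TZVP by 0.5 kcal/mol; once the median is added the distance is 0.6 kcal/mol (the sum: 3.0 kcal/mol): within the allowance; on this step the median added makes the miss larger, not smaller; the allowance is the longer of the span's two sides from the median, so a step beyond the end nearer the median can still lie within the allowance. This step is not among the 65 steps counted.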